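How far along its path does the saddle point of `c1ccc([C@@H:5]2[N:8]=[CH:3][CH2:2]2)nc1>>c1ccc(/[CH:5]=[N:8]\[CH:3]=[CH2:2])nc1` lie, and where does that stand among the steps of its class?

The reacting atoms are C2, C3, N8 and C5, and C5 bears the one group in the molecule other than hydrogen: a pyridyl group, attached through the pyridine carbon next to the pyridine nitrogen. C5 also keeps a hydrogen, and its remaining two bonds go to N8 and C2. C2 is a methylene carbon with two hydrogens. C3 has one hydrogen, and N8 carries neither hydrogen nor any group. The pyridine nitrogen thus stands two bonds from C5, and the substituted carbon lies between the ring nitrogen N8 and the methylene carbon C2.

The reactant, `C1=N[C@@H](c2ccccn2)C1`, contains a four-membered ring of three carbons and one nitrogen, with a pyridine ring as its substituent. That ring holds one double bond, between carbon and nitrogen. The product, `C=C/N=C\c1ccccn1`, keeps the pyridine ring and has an open chain with two double bonds. Both structures hold the same atoms, and every hydrogen stays on the carbon that carries it. As drawn, from left to right, this step is a four-electron ring opening of a 1-azetine.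

Going from left to right, C2-C5 breaks, so the ring opens. C3-N8 drops to a single bond. C2-C3 rises to a double bond, and N8-C5 rises to a double bond. These last three bonds are present on both sides and differ in order alone, and no link joins atoms that were apart in the reactant. Read along the chain, the product runs from the methylene end C2 through C3 and N8 to C5, which holds the pyridyl group. C5 is drawn as a stereocentre in the reactant, with its configuration given; in the product it is a carbon of a double bond, and the stereocentre is gone. C2, saturated in the reactant, ends as the terminal carbon of a double bond. The pyridine ring is drawn alike on both sides, and none of its bonds is among those that change.

Energies are electronic, at B3LYP-D3(BJ)/def2-SVP in the gas phase, counted from the minimum at the reactant end of the path; how far a bond has come means the share made of its change in Wiberg bond order between the path's two ends. The barrier comes to 34.3 kcal/mol, the reaction energy to -5.9 kcal/mol. The saddle point in numbers: C2-C5 2.15 Å (bond order 0.53). 47%: so far the breaking bond has come at the saddle point; over 284 steps of the class, computed alike, the median is 46%, and the middle eight tenths run from 44% to 50%: this step lies inside that span. Up to a reaction energy of -6.2 kcal/mol, their median, these steps make up the more downhill half, with saddle points at a median of 45%; the other half at 47%: in this class the bonds have come less far at the saddle points of the more downhill steps; this step is of the less downhill half. Its class beside two others computed alike, in the order of their median reaction energies; each gives that median and the median of how far the bonds have come at the saddle points: a 1,3-dipolar cycloaddition of an azide to an alkyne, 145 steps: -66.6 kcal/mol, 22%; a retro-Diels-Alder loss of an alkene from a bicyclooctadiene to an arene, 43 steps: -10.3 kcal/mol, 50%; this step's class, 284 steps: -6.2 kcal/mol, 46%. Within 4 points of the median of this step's class: there lie eight of ten or more of its steps, and so much a next step of the class has to allow for; less far the more downhill that next step is.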